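In `F[C:6]([CH:7]=[CH2:3])=[CH2:2].Brc1ccc(C[CH:5]=[O:8])cc1>>F[C:6]1=[CH:7][CH2:3][C@@H:5](Cc2ccc(Br)cc2)[O:8][CH2:2]1` two bonds have to be made, C3-C5 and C2-O8. C3 of the diene joins the carbonyl carbon C5, O8 joins the other diene end C2, and a ring of six atoms closes: O8, C2, C6, C7, C3 and C5. Nothing breaks outright. C5-O8 drops to a single bond, C3-C7 drops to a single bond, C6-C2 drops to a single bond, and C7-C6 rises to a double bond.

What is changed? The diene `[CH2:3]=[CH:7][C:6](=[CH2:2])F` carries fluorine on C6, and the diene `[CH2:3]=[CH:7][C:6](=[CH2:2])Br` carries bromine on the same atom. The aldehyde `[O:8]=[CH:5]Cc1ccc(Br)cc1` stays as it is. C6 lies on neither forming bond, and it is bonded to C2, one end of C2-O8.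

How high is the barrier in each member, and what does the exchange on C6 do to it? Energies come in here, and what follows is electronic energy at ωB97M-V/def2-TZVP on geometries from B3LYP-D3(BJ)/def2-SVP in the gas phase, with each barrier counted from the separated molecules, wherever nothing else is named. In the calculation, going from the bromo member to the fluoro member raises the barrier in electronic energy above the separated molecules at ωB97M-V/def2-TZVP//B3LYP-D3(BJ)/def2-SVP in the gas phase by 2.7 kcal/mol, from 24.6 kcal/mol to 27.3 kcal/mol.

What do the two transition states look like? Each is endo, with the reacting atoms in a ring of six atoms. For what comes next, charges are IAO charges and bond orders are Wiberg bond orders in the IAO basis, at B3LYP-D3(BJ)/def2-SVP. Do C3-C5 and C2-O8 stand at different stages from one member to the other, and do C3, C5 and O8 carry different charges? Set side by side, the two members are about the same in the mean share of their change in bond order that the two forming bonds have made, the charge on C3, the charge on C5, the charge on O8 and the synchronicity, all at the transition state. Along the path, the transition state is central in both members.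

Where does each step end? On the product side, the reaction energy in electronic energy between the separate, relaxed molecules of the two sides at ωB97M-V/def2-TZVP//B3LYP-D3(BJ)/def2-SVP in the gas phase for the bromo member, -29.8 kcal/mol, is lower than that for the fluoro member, -27.4 kcal/mol.

How far does the gap between the members hang on the method? Set beside the pair of barriers above, the barrier in electronic energy above the separated molecules at B3LYP-D3(BJ)/def2-SVP in the gas phase for the bromo member, 17.2 kcal/mol, is lower than that for the fluoro member, 19.7 kcal/mol.

One reacting atom remains, C2, the neighbour of the changed group. At this atom, the charge on C2 at the transition state of the fluoro member, -0.17 e, is more negative than that at the transition state of the bromo member, -0.13 e. Does the charge on C2 go along with the barrier here?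

In this pair the lower barrier in electronic energy above the separated molecules at ωB97M-V/def2-TZVP//B3LYP-D3(BJ)/def2-SVP in the gas phase goes with the less negative charge on C2 at the transition state.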